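A: On seeing the structures, `C=[N:1][CH2:6][C@H:7](N)[O:5]C` and `C=N[C@H](N)COC`, the forecaster thought of a swap of two groups between neighbouring carbons. It pictured the imine nitrogen and the methoxy oxygen trading places in one event, with all four changing bonds expected to be partial at once.

B: The drawing gives that much. C7-N1 forms and C6-O5 forms, while C7-O5 breaks and C6-N1 breaks. The four reacting atoms make a ring of four at the transition state. What did the forecaster make of the barrier?

A: The forecaster reasoned that such a double exchange should be electronically disfavoured, because the orbitals of the breaking and forming bonds would be poorly aligned in a small ring. It expected the amino group on C7 to soften this by lending its lone pair as the bond to oxygen stretches.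

B: And the lengths?

A: The forecaster argued that this help would let C7-O5 stretch well beyond the other changes. It thought the lone pair on N1 could reach toward C7, so the new C7-N1 contact should be the shorter of the two.

B: And where the transition state stands?

A: The forecaster judged that the two sides should be close in energy, since the bond patterns exchanged would be alike. It concluded that a central transition state should result.

B: Then the geometry at the saddle point.

A: The calculation gives C7-N1 at 2.42 Å and C6-O5 at 1.95 Å and C7-O5 at 2.25 Å and C6-N1 at 2.06 Å at the transition state.

B: How far has each bond changed there? Say what the measures are.

A: On the measures: the charges are IAO charges and the bond orders are of Wiberg's kind, in the IAO basis, at B3LYP-D3(BJ)/def2-SVP on the data set's geometries. At C7, C7-O5 has made 84% of its change in bond order at the transition state, and C7-N1 has made 16% of its change in bond order. At C6, C6-N1 has made 65% of its change in bond order, and C6-O5 has made 37% of its change in bond order.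

B: And over the four?

A: Over the ring, on average the four forming and breaking bonds stand at 51% of their change in bond order. The calculation also gives a synchronicity of 0.68 at the transition state.

B: Charges on the two migrating atoms?

A: The calculation gives a charge of -0.57 e on O5 at the transition state and a charge of -0.37 e on N1.

B: Now the energies. Give the convention.

A: On the convention: what follows is electronic energy at B3LYP-D3/TZVP in the gas phase wherever nothing else is named, with each barrier counted from the reactant as the data set optimised it on its own. The saddle point and the energies, at B3LYP-D3/TZVP, come from the RGD1 data set, which assigned the saddle point to this reaction with a trained classifier and reports no path followed from it at a DFT level; ours, on the data set's geometries, are the bond orders and charges, at B3LYP-D3(BJ)/def2-SVP.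

B: How high is the saddle point?

A: The calculation gives a barrier of 78.8 kcal/mol in electronic energy at B3LYP-D3/TZVP in the gas phase (above the reactant as the data set optimised it on its own).

B: And between the two sides?

A: The calculation gives a reaction energy of 2.8 kcal/mol in electronic energy at B3LYP-D3/TZVP in the gas phase (between the molecules of the two sides, each as the data set optimised it on its own). For the way back it gives a reverse barrier of 76.0 kcal/mol in electronic energy at B3LYP-D3/TZVP in the gas phase (above the product as the data set optimised it on its own).

B: Item by item, then. The barrier.

A: On the barrier: the blind forecast of 47.0 kcal/mol for the barrier in electronic energy at B3LYP-D3/TZVP in the gas phase (above the reactant as the data set optimised it on its own) came out 31.8 kcal/mol too low.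

B: The place of the transition state.

A: On its position: the blind forecast that the transition state would be central holds: the saddle point is central.

B: The forming bond at C7.

A: On that distance: the blind forecast of 1.95 Å for C7-N1 at the transition state came out 0.47 Å too short.

B: And the breaking one.

A: On that distance: the forecast of 2.10 Å for C7-O5 came out 0.15 Å too short, which counts as a hit.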